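`CC[N:9]=[N+:6]=[N-:4].COB(OC)/[CH:5]=[CH:1]/C`

Five atoms make up the ring in which the bonds change, N9, N6 and N4 on one side and C1 and C5 on the other, and the drawing shows where they sit: `CC[N:9]=[N+:6]=[N-:4].COB(OC)/[CH:5]=[CH:1]/C>>CC[N:9]1[N:6]=[N:4][C@H:1](C)[C@H:5]1B(OC)OC`. The step drawn here, read from left to right, is a 1,3-dipolar cycloaddition of an azide to an alkene. Partner A is `CC[N:9]=[N+:6]=[N-:4]`, which bears N4, N6 and N9, and partner B is `C/[CH:1]=[CH:5]/B(OC)OC`, which bears C1 and C5.

Reading the two sides, N9 ends up bonded to C5 and N4 to C1, so two new bonds close the ring. N9-N6 drops to a single bond, and so does C5-C1. Between N6 and N4 the drawing shows a double bond on both sides. As for the groups on the reacting atoms, N9 carries the ethyl group, C5 carries the boron with its two methoxy groups, and C1 carries a methyl group.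

That leaves several open questions. Do the two new bonds form in one go, or does an intermediate stand between them? How close are the reacting atoms at the saddle point? Which partner gives up electrons, what does it cost to bend each partner into shape, and how high is the climb?

The path runs in one stage. The optimised saddle point has N9-C5 at 2.17 Å and N4-C1 at 2.09 Å at the transition state. The finished ring has an N9-C5 distance of 1.47 Å at the product end of the path and an N4-C1 distance of 1.49 Å. The bond orders are of Wiberg's kind, in the IAO basis and the charges are IAO charges, at B3LYP-D3(BJ)/def2-SVP. How far have the new bonds come? N9-C5 has made 32% of its change in bond order at the transition state, and N4-C1 has made 41% of its change in bond order. Across the pair, the structure has a synchronicity of 0.88 at the transition state. In the same structure, the bonds within each partner carry an N9-N6 bond order of 1.45 at the transition state, a C5-C1 bond order of 1.47 and an N6-N4 bond order of 2.02. As for where it lies between reactant and product, the saddle point is early.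

Now for the electrons. Partner B has given up 0.05 e of charge at the transition state, and partner A has taken up 0.05 e of charge at the transition state. On the orbital side, the gap from the HOMO of partner B to the LUMO of partner A at B3LYP-D3(BJ)/def2-SVP, 6.2 eV, is smaller than the gap from the HOMO of partner A to the LUMO of partner B at B3LYP-D3(BJ)/def2-SVP, 6.6 eV.

Energies come next. What follows is electronic energy at ωB97M-V/def2-TZVP on geometries from B3LYP-D3(BJ)/def2-SVP in the gas phase, with each barrier counted from the separated molecules, wherever nothing else is named. What does the bending cost? The electronic distortion energy of partner B at B3LYP-D3(BJ)/def2-SVP in the gas phase, 8.3 kcal/mol, is smaller than that of partner A, 23.6 kcal/mol. Against that bill stands an electronic interaction energy of -20.0 kcal/mol between the two distorted partners at the transition state at B3LYP-D3(BJ)/def2-SVP in the gas phase. The step has to clear a 19.4 kcal/mol barrier at ωB97M-V/def2-TZVP//B3LYP-D3(BJ)/def2-SVP in the gas phase, in electronic energy, above the separated molecules. It comes to rest at a -30.2 kcal/mol reaction energy at ωB97M-V/def2-TZVP//B3LYP-D3(BJ)/def2-SVP in the gas phase, in electronic energy, between the separate, relaxed molecules of the two sides.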